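Here is today's case, so keep the drawing in front of you: `C/[CH:4]=[N+:5](/C)[O-:2].CCOC(=O)C[C:7]#[CH:8]>>CCOC(=O)C[C:7]1=[CH:8][O:2][N:5](C)[C@H:4]1C`

In the left-hand partner, C4 carries a methyl group and one hydrogen, and it is double-bonded to N5. N5 has a formal positive charge and carries a second methyl group, and O2 sits on N5 with a formal negative charge. The other partner is an alkyne. C8 is its terminal carbon, with one hydrogen. C7 carries a methylene group, and that methylene leads on to the ethyl ester group. The ester group therefore stands next to the reacting atoms only through the methylene, and none of its own bonds changes in the drawing.

Now compare the two sides of the arrow. C4 is bonded to C7 on the right, and O2 is bonded to C8, so two bonds form. Each new bond joins an atom of one partner to an atom of the other. Count round the new ring yourself: C4, N5, O2, C8 and C7 make five atoms. As drawn, C4-N5 drops to a single bond, while C7-C8 is a triple bond on the left and a double bond on the right. N5 and O2 carry no formal charge on the right.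

As drawn, from left to right, this step is a 1,3-dipolar cycloaddition of a nitrone to an alkyne.

From here on you need the calculation, and its conventions come with it. Unless something else is named, barriers are counted from the complex of the two partners and given in electronic energy, in the gas phase, at B3LYP-D3(BJ)/def2-SVP. The bond orders are of Wiberg's kind, in the IAO basis.

Walk the path from the reactant end with your eye on C4 and C7, and on O2 and C8. In the calculation, at 2% of the stretch of the path in which the bonds change, the electronic energy at B3LYP-D3(BJ)/def2-SVP in the gas phase is 7.7 kcal/mol above the complex of the two partners, with C4-C7 at 2.68 Å (bond order 0.05), O2-C8 at 2.44 Å (0.08).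

Where does the transition state lie? The transition state comes at 40% of the stretch of the path in which the bonds change.

And what do C4-C7 and O2-C8 look like at that point? At 40% of the stretch of the path in which the bonds change, the electronic energy at B3LYP-D3(BJ)/def2-SVP in the gas phase is 17.4 kcal/mol above the complex of the two partners, with C4-C7 at 2.20 Å (bond order 0.33), O2-C8 at 2.09 Å (0.34).

How high is that barrier? The calculation arrives at a 17.4 kcal/mol barrier at B3LYP-D3(BJ)/def2-SVP in the gas phase, in electronic energy, above the complex of the two partners. Beside it stands a 20.9 kcal/mol barrier at ωB97M-V/def2-TZVP//B3LYP-D3(BJ)/def2-SVP in the gas phase, in electronic energy, above the complex of the two partners.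

Is this transition state early or late? Early or late is judged here by the bond orders: on average the two forming bonds have come 32% of their way at the transition state (early under 40%, late over 60%), which makes it early; the place on the way, in per cent of the stretch, is a second measure.

The path has a single stage.

Now back to C4-C7 and O2-C8: at 74% of the stretch of the path in which the bonds change, the electronic energy at B3LYP-D3(BJ)/def2-SVP in the gas phase is 3.0 kcal/mol below the complex of the two partners, with C4-C7 at 1.78 Å (bond order 0.79), O2-C8 at 1.76 Å (0.76).

The path goes on beyond the point at 74% of that stretch: the energy there is still 37.4 kcal/mol above the minimum at the product end of the path. The calculation gives a -40.4 kcal/mol reaction energy at B3LYP-D3(BJ)/def2-SVP in the gas phase, in electronic energy, between the minima at the two ends of the path.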